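A: Here is the step as drawn: `O=C([C@]1(C)CC(C)(c2c1c(C)n(c2[CH:7]=[O:6])-c1ccccc1)C)N.[C@@H]1([N:11](CCC1)[C:5]1CCOC[CH:9]=1)[C:3]([OH:10])=O>>C1C/[N+:11](=[C:5]2\[C@@H:9](COCC2)[C@H:7]([OH:6])c2c3c(c(n2-c2ccccc2)C)[C@](CC3(C)C)(C)C(=O)N)[C@H]([C:3](=O)[O-:10])C1`. C7 is the aldehyde carbon, with O6 on it, and it sits on a ring carbon next to the nitrogen that bears the phenyl group.

B: And the other partner?

A: C9 is a ring carbon of the six-membered oxygen ring, double-bonded to C5. C5 carries N11, the proline nitrogen. The acid group on that proline holds C3 and O10, and O10 bears H10.

B: Which bonds change?

A: C7-C9 forms, O6-H10 forms, and H10-O10 breaks. C5-C9 becomes single, N11-C5 becomes double, and C7-O6 turns into a single bond. In the product, N11 bears a positive formal charge and O10 a negative one.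

A: As drawn, the step is an addition of a proline enamine to an aldehyde.

B: How large is the barrier, and does one number answer that?

A: Let us fix the terms: numbers mean gas-phase electronic energy, measured from the separate molecules, unless noted. Behind both geometries and energies stands OrbMol v2, which is a neural network potential. The saddle point carries a barrier of 4.9 kcal/mol in electronic energy above the isolated molecules. The path started from a single initial conformer.

B: And beyond the bare electronic energy?

A: In the treatment after Grimme, each vibration's entropy lies between that of a harmonic oscillator and that of a free rotor, a softer vibration standing closer to the rotor, while zero-point energy and enthalpy stay harmonic. On the scale of free energy (298 K and 1 atm, Grimme's treatment of low modes), the barrier from the separated molecules stands 17.9 kcal/mol above its value in electronic energy. The saddle point then carries a barrier of 22.8 kcal/mol in free energy above the separate molecules.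

B: From where else can the count begin?

A: Counting from the complex of both partners instead of the separated molecules adds 19.4 kcal/mol to the electronic barrier. The computation gives a barrier of 24.3 kcal/mol in electronic energy above the complex of the two partners.

B: And the free energy on that count?

A: The saddle point carries a barrier of 24.7 kcal/mol in free energy above the complex of both partners.

B: Where does the step lead?

A: The step has a 13.5 kcal/mol reaction energy in electronic energy from start to end of the path (counted from the reactants' complex, not from the separated molecules). The potential approximates ωB97M-V in def2-TZVPD. To agree with DFT on steps of this kind, the energy of the saddle point was lowered by three tenths of a kcal/mol.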